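The forecaster thought of an allyl unit passing from boron to a carbonyl carbon. Let us put the two molecules on the board. The step drawn here, read from left to right, is an allylboration of an aldehyde. Partner A is `CO[B:2]([CH2:1]/[CH:5]=[CH:8]/Cl)OC`, which bears C1, B2, C5 and C8, and partner B is `[O:3]=[CH:6]C(F)F`, which bears O3 and C6. Partner A carries two methoxy groups on B2 and a chlorine on C8, and partner B carries a difluoromethyl group on C6. We draw the reacting atoms as a ring of six, in the boat shape, running C1, B2, O3, C6, C8, C5. In this ring C8-C6 forms and B2-O3 forms, while C1-B2 breaks. C5-C1 rises to a double bond, C8-C5 drops to a single bond, and O3-C6 drops to a single bond.

The forecaster reasoned that the difluoromethyl group would make C6 strongly electrophilic. It reasoned that the oxygen would be a poorer donor to boron. The forecaster judged that the electrophilic carbon would outweigh that loss and that carbon-carbon closure would come easily. The methoxy groups should temper the acidity of boron. The chlorine on C8 should slightly weaken the nucleophilic end of the allyl unit. The forecaster expected that chlorine to sit close to the difluoromethyl group in the boat, and that a chair path would avoid the penalty. The forecaster concluded that the boat barrier would stand above that of a chair path. The forecaster reasoned that boron coordination would precede and drive carbon-carbon formation. B2-O3 should therefore be well advanced at the saddle point, and C8-C6 should still be long. C1-B2 should be stretched but still unbroken. The forecaster concluded that this mixed picture would place the transition state centrally.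

We turn now to the structure itself. The calculation locates a saddle point with a single imaginary frequency of 235i cm-1. We begin with the new carbon-carbon contact. The path ends with C8-C6 measuring 1.54 Å at the product end of the path, and the optimised saddle point has C8-C6 measuring 2.43 Å at the transition state. The forecast of 2.25 Å for C8-C6 was 0.18 Å too short. On the boron side the path ends with B2-O3 measuring 1.37 Å at the product end of the path, and the saddle point has B2-O3 measuring 1.54 Å at the transition state. The forecast of 1.65 Å for B2-O3 was 0.11 Å too long, which counts as a hit. For the third bond on our list we have C1-B2 measuring 1.59 Å at the reactant end of the path and C1-B2 measuring 1.79 Å at the transition state.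

Now a yardstick for the bonds: by bond order is meant the Wiberg bond order in the IAO basis, by charge the IAO charge, at B3LYP-D3(BJ)/def2-SVP. The saddle point has a C8-C6 bond order of 0.24 at the transition state, a B2-O3 bond order of 0.70 and a C1-B2 bond order of 0.62. The remaining ring bonds carry a C5-C1 bond order of 1.23, a C8-C5 bond order of 1.58 and an O3-C6 bond order of 1.45. How far has each of the three bonds come? C8-C6 has covered 24% of the way to its product bond order; B2-O3 has covered 64% of the way to its product bond order; C1-B2 has covered 35% of the way to its product bond order. At the transition state, C8-C6 is less advanced than B2-O3, and B2-O3 is further along than C1-B2 at the transition state. On average the three forming and breaking bonds stand at 41% of their change in bond order at the transition state. The blind forecast that the transition state would be central holds: the saddle point is central.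

We look next at the motion across the saddle. In that motion C8-C6 makes up 65% of the stretching of the three forming and breaking bonds in the imaginary mode, B2-O3 makes up 9% of the stretching of the three forming and breaking bonds in the imaginary mode, and C1-B2 makes up 26% of the stretching of the three forming and breaking bonds in the imaginary mode.

Now the charges, atom by atom. We read 0.25 e on C6 at the reactant end of the path and 0.17 e on C6 at the transition state. Beside these stand -0.35 e on O3 at the reactant end of the path and -0.28 e on O3 at the transition state. Partner A has taken up 0.06 e of charge at the transition state, and partner B has given up 0.06 e of charge at the transition state. Turning to the frontier orbitals, the gap from the HOMO of partner A to the LUMO of partner B at B3LYP-D3(BJ)/def2-SVP, 4.6 eV, is smaller than the gap from the HOMO of partner B to the LUMO of partner A at B3LYP-D3(BJ)/def2-SVP, 8.2 eV.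

Now we need energies, and what follows is electronic energy at ωB97M-V/def2-TZVP on geometries from B3LYP-D3(BJ)/def2-SVP in the gas phase wherever nothing else is named, with each barrier counted from the separated molecules. Each partner pays for its shape at the saddle point, and the electronic distortion energy of partner B at B3LYP-D3(BJ)/def2-SVP in the gas phase, 8.2 kcal/mol, is smaller than that of partner A, 46.1 kcal/mol. Against that bill stands an electronic interaction energy of -49.2 kcal/mol between the two distorted partners at the transition state at B3LYP-D3(BJ)/def2-SVP in the gas phase. For the whole step the calculation gives a reaction energy of -50.2 kcal/mol in electronic energy between the separate, relaxed molecules of the two sides at ωB97M-V/def2-TZVP//B3LYP-D3(BJ)/def2-SVP in the gas phase. We can also surround the molecules with a continuum. Going from the gas phase to the SMD (solvation model based on density) continuum model of acetonitrile at B3LYP-D3(BJ)/def2-SVP, in electronic energy, raises the barrier, counted from the separated molecules, by 2.0 kcal/mol. Going from the gas phase to the SMD (solvation model based on density) continuum model of toluene at B3LYP-D3(BJ)/def2-SVP, in electronic energy, raises the barrier, counted from the separated molecules, by 1.8 kcal/mol. Back in the gas phase, we come to the climb itself. On the geometries optimised at B3LYP-D3(BJ)/def2-SVP, the saddle point's and those of the minima on both sides, the barrier in electronic energy above the separated molecules in the gas phase comes to 5.2 kcal/mol at B3LYP-D3(BJ)/def2-SVP, 7.4 kcal/mol at B3LYP-D3(BJ)/6-31G(d), 9.3 kcal/mol at PBE0-D3(BJ)/def2-TZVP, 10.2 kcal/mol at ωB97X-D/def2-SVP and 13.2 kcal/mol at ωB97M-V/def2-TZVP. The blind forecast of 17.0 kcal/mol for the barrier in electronic energy above the separated molecules at ωB97M-V/def2-TZVP//B3LYP-D3(BJ)/def2-SVP in the gas phase was 3.8 kcal/mol too high.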